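`CCC[C:8]1=[C:1](C)[CH2:3][C:9](=[O:2])[CH2:6]1`

C3-C9 and C6-C9 are the two bonds that have to break in `CCC[C:8]1=[C:1](C)[CH2:3][C:9](=[O:2])[CH2:6]1>>CCC[C:8]([C:1](C)=[CH2:3])=[CH2:6].[C-:9]#[O+:2]`, and no bond has to be made between atoms that are apart on the reactant side. As drawn, from left to right, this step is a cheletropic loss of carbon monoxide from a cyclic ketone to a diene. The reactant is a five-membered ring of C1, C3, C9, C6 and C8. C9 is the ketone carbon, double-bonded to O2 and flanked by the two ring methylene carbons C3 and C6. The other two ring atoms, C1 and C8, share the ring's carbon-carbon double bond; C1 carries a methyl group and C8 a propyl chain. One product is carbon monoxide, `[C-:9]#[O+:2]`, made of C9 and O2 alone and drawn with a formal negative charge on C9 and a formal positive charge on O2; C9-O2 rises to a triple bond. The other product is the open-chain diene `[CH2:3]=[C:1](C)[C:8](=[CH2:6])CCC`, whose four-carbon backbone runs C3, C1, C8, C6. In it, C3-C1 rises to a double bond, C8-C6 rises to a double bond, and C1-C8 drops to a single bond. C3 and C6 are the two methylene ends of this backbone, each bearing two hydrogens and no other substituent. Reaction energies are differences between the separate, relaxed molecules of the two sides; one set of geometries, optimised at B3LYP-D3(BJ)/def2-SVP, serves both levels; the comparison is of electronic energies in the gas phase. The reaction energy of this step is 32.4 kcal/mol at B3LYP-D3(BJ)/def2-SVP, 27.0 kcal/mol at ωB97M-V/def2-TZVP, a shift of -5.4 kcal/mol. Within the class, over 454 counted steps, shifts run from -6.5 kcal/mol to -3.4 kcal/mol in eight cases of ten, with a median of -4.6 kcal/mol; among those counted, this step lies inside that span. For a further step of this class, take 4.6 kcal/mol off its reaction energy at B3LYP-D3(BJ)/def2-SVP to estimate the one at ωB97M-V/def2-TZVP, usually to within 1.9 kcal/mol, as far as that span reaches from the median; the margin tells how well the one level can stand in for the other in this class, not how accurate either is. This step by the rule: 32.4 kcal/mol less 4.6 kcal/mol comes to 27.8 kcal/mol; the value computed at ωB97M-V/def2-TZVP is 27.0 kcal/mol; the two values lie 0.8 kcal/mol apart, inside the margin.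

How often such an estimate holds was counted on some computed cases of the class; for further cases it may hold less often.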